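`C[C:1](=[C:5]=N)/[N:8]=[CH:4]/C`

C4-C5, C1-C5, C1-N8, C4-N8: which of these has to be made, and which have to change, in `C[C:1](=[C:5]=N)/[N:8]=[CH:4]/C>>[H]/N=[C:5]1/[C:1](C)=[N:8][CH:4]1C`? The steps classed with this one are steps that start from one molecule, taken from a public data set and computed anew; they share one pattern of bonds with it: a carbon-carbon bond forms, a carbon-nitrogen single bond becomes a double bond, a carbon-carbon double bond becomes a single bond and a carbon-nitrogen double bond becomes a single bond. The sorting looks at the changing bonds and at which of them share an atom, at nothing beyond in the molecule; the members hold up to 10 non-hydrogen atoms.

Read along the open chain of the reactant with me. C4 carries a methyl group and one hydrogen, and it is double-bonded to N8. N8 has a single bond to C1. C1 carries the second methyl group and a double bond to C5. What about C5? It stands at the middle of two adjacent double bonds, one to C1 and the other to a terminal nitrogen with one hydrogen on it. Which atoms have to meet? You want C4 and C5, which are linked along the chain through N8 and C1. C4-C5 forms, and it is the one new bond of the step. C1-C5 drops to a single bond, C1-N8 rises to a double bond, and C4-N8 drops to a single bond. What shape do the reacting atoms take at the saddle point? They form a ring of four atoms. And what do you hold at the end? The product has a four-membered ring of C1, C5, C4 and N8, with the nitrogen and its hydrogen outside the ring on C5, and C4 is now a saturated ring carbon.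

The geometries come from B3LYP-D3(BJ)/def2-SVP; the barriers, electronic energies in the gas phase, count from the minimum at the reactant end of the path. Between M06-2X/def2-TZVP and ωB97M-V/def2-TZVP this step's barrier moves by -2.4 kcal/mol: from 30.2 kcal/mol to 27.8 kcal/mol. In its class, 289 steps computed alike, the same change comes to -2.1 kcal/mol in the median and to between -2.8 kcal/mol and -1.5 kcal/mol in eight of ten: this step lies inside that span. The barrier at M06-2X/def2-TZVP with the class's median added came within 0.7 kcal/mol of the barrier at ωB97M-V/def2-TZVP in eight of ten or more of these steps: allow for as much on a next step of the class. With nothing added this step's barriers at M06-2X/def2-TZVP and at ωB97M-V/def2-TZVP lie 2.4 kcal/mol apart; once the median is added the distance is 0.3 kcal/mol (the sum: 28.1 kcal/mol): within the allowance. This step belongs to the 289 steps counted.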